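`CC/[CH:5]=[CH:3]/[CH2:1][O:4][C:2](N(C)C)=[S:6]`

An ethyl group sits on C5 and a dimethylamino group on C2 in the reaction as drawn, `CC/[CH:5]=[CH:3]/[CH2:1][O:4][C:2](N(C)C)=[S:6]>>CC[C@@H:5]([CH:3]=[CH2:1])[S:6][C:2](N(C)C)=[O:4]`. C5 carries a double bond to C3, C3 is joined to the methylene carbon C1, C1 to O4, O4 to C2, and C2 carries a double bond to S6. Across the arrow, S6-C5 forms and O4-C1 breaks. C2-O4 rises to a double bond and S6-C2 drops to a single bond. C1-C3 rises to a double bond and C3-C5 drops to a single bond. As drawn, from left to right, this step is a [3,3] rearrangement of an O-allylic thiono compound to the S-allylic thiolo compound, drawn as one step. At the transition state the reacting atoms form a ring of six atoms, a chair.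

How high is the barrier of this step, and what number does it take when the kind of energy or the starting point of the count changes? What follows is electronic energy at ωB97M-V/def2-TZVP on geometries from B3LYP-D3(BJ)/def2-SVP in the gas phase, with each barrier counted from the reactant at its lowest located minimum, wherever nothing else is named. The saddle point carries a barrier of 31.7 kcal/mol at ωB97M-V/def2-TZVP//B3LYP-D3(BJ)/def2-SVP in the gas phase, in electronic energy, above the reactant at its lowest located minimum.

What does zero-point energy do to that number? With it comes a barrier of 30.1 kcal/mol at ωB97M-V/def2-TZVP//B3LYP-D3(BJ)/def2-SVP in the gas phase, in electronic energy with zero-point energy, above the reactant at its lowest located minimum. At B3LYP-D3(BJ)/def2-SVP in the gas phase, electronic energy with zero-point energy in place of electronic energy lowers the barrier, counted from the reactant at its lowest located minimum, by 1.6 kcal/mol.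

And enthalpy? The count comes to a barrier of 29.7 kcal/mol at ωB97M-V/def2-TZVP//B3LYP-D3(BJ)/def2-SVP in the gas phase, in enthalpy, above the reactant at its lowest located minimum. At B3LYP-D3(BJ)/def2-SVP in the gas phase, enthalpy in place of electronic energy lowers the barrier, counted from the reactant at its lowest located minimum, by 2.0 kcal/mol.

And free energy, with every mode treated as harmonic? The calculation arrives at a barrier of 31.7 kcal/mol at ωB97M-V/def2-TZVP//B3LYP-D3(BJ)/def2-SVP in the gas phase, in free energy (harmonic, 1 atm), above the reactant at its lowest located minimum. At B3LYP-D3(BJ)/def2-SVP in the gas phase, free energy (harmonic, 1 atm) in place of electronic energy moves the barrier, counted from the reactant at its lowest located minimum, by 0.0 kcal/mol: the two values count as about the same.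

How do the low modes enter? With their treatment the saddle point has a barrier of 30.8 kcal/mol at ωB97M-V/def2-TZVP//B3LYP-D3(BJ)/def2-SVP in the gas phase, in free energy (low modes after Grimme, 1 atm), above the reactant at its lowest located minimum.

Which standard state applies? For a dissolved species, the standard state of a free energy is the concentration at which that species is taken to stand when its free energy is quoted. The harmonic count on the molar footing comes to a barrier of 31.7 kcal/mol at ωB97M-V/def2-TZVP//B3LYP-D3(BJ)/def2-SVP in the gas phase, in free energy (harmonic, 1 M), above the reactant at its lowest located minimum. The treatment of the low modes on that footing comes to a barrier of 30.8 kcal/mol at ωB97M-V/def2-TZVP//B3LYP-D3(BJ)/def2-SVP in the gas phase, in free energy (low modes after Grimme, 1 M), above the reactant at its lowest located minimum.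

From where is the barrier counted? The reactant is one molecule, so the count starts from that molecule. Its lowest minimum has served as the zero so far. The minimum at the reactant end of the path is a starting point of its own, and from it the calculation has a barrier of 31.7 kcal/mol at ωB97M-V/def2-TZVP//B3LYP-D3(BJ)/def2-SVP in the gas phase, in electronic energy, above the minimum at the reactant end of the path.

Where does the step lead? The step ends with a -10.2 kcal/mol reaction energy at B3LYP-D3(BJ)/def2-SVP in the gas phase, in electronic energy, between the minima at the two ends of the path. The path closes with a -11.6 kcal/mol reaction energy at ωB97M-V/def2-TZVP//B3LYP-D3(BJ)/def2-SVP in the gas phase, in electronic energy, between the minima at the two ends of the path.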